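A four-membered carbon ring carries an ethyl ester group and a methyl group on one and the same ring carbon: `CCOC(=O)[C@@:3]1(C)[CH:6]=[CH:4][CH2:7]1>>CCOC(=O)/[C:3](C)=[CH:6]\[CH:4]=[CH2:7]`. The step drawn here, read from left to right, is an electrocyclic ring opening of a cyclobutene.

Start with the left-hand structure. C3 is the substituted ring carbon, and its four neighbours are all carbons: the carbonyl carbon of the ester, the methyl carbon, C6 and C7. As drawn, C3 is a stereocentre. C6 and C4 are the two alkene carbons of the ring, each with one hydrogen, and C6 is bonded directly to C3. C7 is the methylene carbon of the ring, with two hydrogens, and it links C4 back to C3. The ring therefore runs C3, C6, C4, C7, and the single bond C3-C7 lies across the ring from the double bond C6-C4. Beyond hydrogen, C6, C4 and C7 carry no substituents, so the ester and methyl groups both sit at one end of the bond that breaks. Their bonds to C3 stay in place, and the ethyl ester appears unchanged on the right.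

Four bonds change in this step. C3-C7 breaks. C3-C6 rises to a double bond. C4-C7 rises to a double bond. C6-C4 drops to a single bond.

The product is an open-chain diene with new double bonds at C3-C6 and C4-C7. C3 now bears the ester group and the methyl group and has lost its stereocentre, C6 and C4 each keep their one hydrogen, and C7 is a terminal methylene carbon. As drawn, the ester group and C4 stand cis across C3-C6.

In this class one molecule passes through the saddle point; level, geometries and harmonic frequencies: B3LYP-D3(BJ)/def2-SVP, gas phase; both barriers count from the reactant at its lowest located minimum. Zero-point energy is what a molecule's vibrations keep at absolute zero; a barrier takes in its change from starting point to saddle point. In electronic energy 30.1 kcal/mol, with zero-point energy 28.1 kcal/mol: this reaction's correction comes to -2.0 kcal/mol. 208 reactions of the class are counted: their median correction is -1.8 kcal/mol, and four of five run from -2.1 kcal/mol to -1.6 kcal/mol. A margin of 0.3 kcal/mol around the electronic barrier less 1.8 kcal/mol took in at least four in five of these reactions: keep it for a further reaction. Here: 28.3 kcal/mol with the median correction, 28.1 kcal/mol by the calculation: 0.2 kcal/mol apart, inside the margin.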